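Bonds to make and break, by label, in `CC[C@:1]1(C2OCCO2)[CH2:8][C:5](=O)[O:2]1>>CC[C:1](C1OCCO1)=[O:2].O=[C:5]=[CH2:8]`: C8-C1, O2-C5, C8-C5, C1-O2. As drawn, from left to right, this step is a [2+2] cycloreversion of a beta-lactone to a ketene and a carbonyl compound.

Reactant first, for my own later sanity: `CC[C@:1]1(C2OCCO2)[CH2:8][C:5](=O)[O:2]1`. Its four-membered ring runs C1, C8, C5, O2 and closes back onto C1. C5 is the lactone carbonyl carbon: it carries the unlabelled exocyclic oxygen as a double bond and has single bonds to the ring oxygen O2 and to C8. C8 is a plain methylene carbon with two hydrogens, linking C5 to C1. All the substitution sits on C1, a quaternary stereocentre. Besides its ring bonds to O2 and C8, it carries an ethyl group and a dioxolane ring, attached through the dioxolane carbon that lies between that ring's two oxygens.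

Now the changes. C8-C1 breaks. O2-C5 breaks. These are opposite edges of the four-membered ring, and losing both opens the ring into two separate molecules. The remaining two edges stay connected: C8-C5 rises to a double bond, and C1-O2 rises to a double bond. No pair of atoms gets a bond it lacked in the reactant.

What is new on the product side: `CC[C:1](C1OCCO1)=[O:2]` is a ketone with its new carbonyl at C1, which keeps the ethyl group and the intact dioxolane ring and is no longer a stereocentre. `O=[C:5]=[CH2:8]` is ketene, with C5 carrying its original oxygen and a new double bond to the methylene carbon C8.

Gas phase, electronic energies, barriers from the reactant at its lowest located minimum; the geometries come from B3LYP-D3(BJ)/def2-SVP. 54.7 kcal/mol at B3LYP-D3(BJ)/def2-SVP, 50.9 kcal/mol at B3LYP-D3(BJ)/def2-TZVP: this step's barrier moves by -3.8 kcal/mol between the two. Of its class 164 steps are computed alike: for them that move has a median of -2.8 kcal/mol, and eight of ten lie between -3.6 kcal/mol and -2.3 kcal/mol: this step lies under the lower end of that span. In eight of ten or more of these steps the class's median, added to the barrier at B3LYP-D3(BJ)/def2-SVP, gave the barrier at B3LYP-D3(BJ)/def2-TZVP to within 0.8 kcal/mol: on a next step of the class computed alike allow for that much. For this step the sum did not come within the allowance: 51.9 kcal/mol, 1.0 kcal/mol from its barrier at B3LYP-D3(BJ)/def2-TZVP; taken as it is, the barrier at B3LYP-D3(BJ)/def2-SVP misses that at B3LYP-D3(BJ)/def2-TZVP by 3.8 kcal/mol; this step is itself among the 164 steps counted. With the geometries unchanged, a better level, ωB97M-V/def2-TZVP, gives this step a barrier of 58.7 kcal/mol.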